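What happens to this cation as it reacts, and how far does its barrier depend on the way the energy is computed?

Start with the groups on and next to the reacting atoms, as the drawing gives them: `CC[C+]([CH:4]=[CH2:3])[C:7](C(F)(F)F)=[CH2:6]>>CCC1=[C:7](C(F)(F)F)[CH2:6][CH2:3][CH+:4]1`. On the left, read outward from the unlabelled carbon that carries the positive charge. Three groups sit on it: an ethyl group, a vinyl group made of C4 and C3, and a second alkene unit made of C7 and C6. C4 bears one hydrogen and C3 bears two, so C3 is a methylene end. C6 is a methylene end as well. C7 bears the trifluoromethyl group and no hydrogen. That group therefore stands on the carbon next to the reacting end C6, and C7 is also bonded directly to the charged carbon. The whole reactant is an open chain with one positive charge.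

As drawn, from left to right, this step is a 4 pi electrocyclic ring closure of a pentadienyl cation.

The two methylene ends are the atoms that meet, and C3-C6 forms. This is the one new bond between carbons in the step. Each end gives up its double bond: C3-C4 drops to a single bond, and C7-C6 drops to a single bond. Nothing breaks away, and no hydrogen changes its place. The product holds a new ring of five carbons. In that ring, the carbon with the ethyl group is now doubly bonded to C7, which keeps the trifluoromethyl group, and C4 now bears the positive charge beside its one hydrogen.

Both barriers are electronic energies in the gas phase, counted from the reactant at its lowest located minimum, on geometries from B3LYP-D3(BJ)/def2-SVP.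

Between M06-2X/def2-TZVP and ωB97M-V/def2-TZVP this step's barrier moves by -0.8 kcal/mol: from 8.3 kcal/mol to 7.5 kcal/mol.

Of its class 188 steps are computed alike: for them that move has a median of -1.2 kcal/mol, and eight of ten lie between -1.7 kcal/mol and -0.8 kcal/mol: this step lies at the upper edge of that span.

In eight of ten or more of these steps the class's median, added to the barrier at M06-2X/def2-TZVP, gave the barrier at ωB97M-V/def2-TZVP to within 0.5 kcal/mol: on a next step of the class computed alike allow for that much.

For this step too the sum came within the allowance: 7.1 kcal/mol, 0.4 kcal/mol from its barrier at ωB97M-V/def2-TZVP; without the median added the miss is 0.8 kcal/mol; this step is itself among the 188 steps counted.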